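Look at what sits on the reacting atoms in `CC(C)O[C:4](=[O:8])[CH:5]=[C:7]=[O:2].C=C[CH:9]=[O:6]>>C=C[C@@H:9]1[O:8][C:4](OC(C)C)=[CH:5][C:7](=[O:2])[O:6]1`: C4 carries an isopropoxy group and C9 carries a vinyl group. As drawn, from left to right, this step is a [4+2] cycloaddition of an alpha-oxoketene with a carbonyl compound to a 1,3-dioxin-4-one. What is each molecule? You can read `CC(C)O[C:4](=[O:8])[CH:5]=[C:7]=[O:2]` as a chain of three carbons, C4, C5 and C7. C4 is the carbonyl carbon of an isopropyl ester, with O8 as its carbonyl oxygen. C5 bears one hydrogen and is double-bonded to C7, and C7 is double-bonded to O2 as well, which gives C7 two double bonds, one on each side. The partner, `C=C[CH:9]=[O:6]`, is an aldehyde: C9 bears one hydrogen and the vinyl group, and is double-bonded to O6.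

Which atoms meet? O8 binds to C9, and C7 binds to O6. Two bonds form, O8-C9 and C7-O6, and you can see that each of them ends on an atom of the aldehyde's carbonyl group. And what becomes of the double bonds? Follow the stretch of atoms from O8 through C4 and C5 to C7. O8-C4 drops to a single bond. C4-C5 rises to a double bond. C5-C7 drops to a single bond. In the aldehyde, C9-O6 drops to a single bond.

What is new in the product, `C=C[C@H:9]1[O:6][C:7](=[O:2])[CH:5]=[C:4](OC(C)C)[O:8]1`? You now have a six-membered ring of four carbons and two oxygens. C9 bears the hydrogen, the vinyl group and both ring oxygens, C4 bears the isopropoxy group and O8, and C7 bears O6 and the carbonyl oxygen O2. Barriers from the separated molecules, in electronic energy, in the gas phase, on geometries optimised at B3LYP-D3(BJ)/def2-SVP. From B3LYP-D3(BJ)/def2-SVP to ωB97M-V/def2-TZVP this step's barrier goes from 2.5 kcal/mol to 7.8 kcal/mol: by +5.3 kcal/mol. In its class, 56 steps computed alike, the same change comes to +4.6 kcal/mol in the median and to between +3.6 kcal/mol and +5.5 kcal/mol in eight of ten: this step lies inside that span. The barrier at B3LYP-D3(BJ)/def2-SVP with the class's median added came within 1.0 kcal/mol of the barrier at ωB97M-V/def2-TZVP in eight of ten or more of these steps: allow for as much on a next step of the class. For this step the sum is 7.1 kcal/mol and the barrier at ωB97M-V/def2-TZVP 7.8 kcal/mol: 0.7 kcal/mol apart, within the allowance; without the median added the miss is 5.3 kcal/mol; this step is itself among the 56 steps counted.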